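`C=[CH:3][C@@:8](C)(O)[C:5](N)=[O:4]`

On C8 of the reactant sit four groups: a vinyl group, attached through C3, a methyl group, a hydroxyl group and the amide carbon C5. C5 carries an amino group and is double-bonded to O4. C8 is therefore a quaternary carbon, and C8, C5 and O4 make up a chain of three atoms. The vinyl group stands on one end of that chain, and O4 is the other end. The molecule as drawn holds no ring.

The reaction as drawn is `C=[CH:3][C@@:8](C)(O)[C:5](N)=[O:4]>>C=[CH:3][O:4]/[C:5](N)=[C:8](\C)O`.

What changes across the arrow? The vinyl group has moved from C8 to O4: C3-O4 forms and C8-C3 breaks. C5-O4 drops to a single bond, and C8-C5 rises to a double bond. The terminal double bond of the vinyl group stands on both sides of the arrow, and the methyl, hydroxyl and amino groups stay on their atoms. The reacting atoms C3, C8, C5 and O4 form a ring of four atoms at the transition state.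

What should one expect from these structures? The forecaster judged a shift of a carbon group through such a cyclic arrangement to be difficult in itself. It reasoned that a trigonal vinyl carbon could not easily offer the back-side engagement that would ease the passage. The forecaster expected that difficulty to show in the barrier. The forecaster expected the product to lie above the reactant, since an amide and a tertiary alcohol would be traded for an enol ether. It concluded that the transition state would resemble the product and come late. It reasoned that C8-C3 would have to stretch before O4 could reach C3. The forecaster expected all of this to happen in one stage, with one transition state.

What does the calculation find along the path? Two distances are the ones to follow: the gap between C3 and O4, and the bond C8-C3. The level is B3LYP-D3(BJ)/def2-SVP in the gas phase and the energies are given in electronic energy, unless something else is named; a barrier is counted from the minimum at the reactant end of the path. The charges are IAO charges and the bond orders are of Wiberg's kind, in the IAO basis. At 3% of the stretch of the path in which the bonds change the electronic energy at B3LYP-D3(BJ)/def2-SVP in the gas phase is 33.5 kcal/mol above the minimum at the reactant end of the path, with C3-O4 at 2.21 Å (bond order 0.05), C8-C3 at 1.67 Å (0.91).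

Where on this stretch is the summit of the path? In the calculation, the transition state lies at 52% of the stretch of the path in which the bonds change. The blind forecast that the transition state would be late does not hold: judged by how far the bond changes have come, the transition state is central.

How high is that summit? The calculation arrives at a barrier in electronic energy above the minimum at the reactant end of the path at B3LYP-D3(BJ)/def2-SVP in the gas phase that comes to 84.6 kcal/mol. Beside it stands a barrier in electronic energy above the minimum at the reactant end of the path at ωB97M-V/def2-TZVP//B3LYP-D3(BJ)/def2-SVP in the gas phase that comes to 86.3 kcal/mol. On the height, the blind forecast of 52.0 kcal/mol for the barrier in electronic energy above the minimum at the reactant end of the path at B3LYP-D3(BJ)/def2-SVP in the gas phase was 32.6 kcal/mol too low.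

What do the atoms look like close to the summit? The same two distances are the place to look, now with their bond orders beside them. At 51% of the stretch of the path in which the bonds change the electronic energy at B3LYP-D3(BJ)/def2-SVP in the gas phase is 84.5 kcal/mol above the minimum at the reactant end of the path, with C3-O4 at 1.69 Å (bond order 0.57), C8-C3 at 2.02 Å (0.48). At 51% of that stretch the path is not yet at its end: the energy there lies 50.6 kcal/mol above the minimum at the product end of the path. The step as a whole has a reaction energy in electronic energy between the minima at the two ends of the path at B3LYP-D3(BJ)/def2-SVP in the gas phase that comes to 33.9 kcal/mol.

Do C3-O4 and C8-C3 change together or one after the other? C3-O4 is half changed at 49% of the stretch of the path in which the bonds change, and C8-C3 is half changed at 50% of that stretch. As for the sequence, the blind forecast that C8-C3 would change before C3-O4 along the path stays open: the calculation does not settle it.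

One matter remains: the shape of the whole passage. The forecast that the path would run in one stage holds: along the path the bonds change in one stage.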